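Notes to self on one cycloaddition and the several numbers that all get called its barrier. The furan `Cl[c:3]1o[cH:6][cH:2][cH:1]1` carries a chlorine on C3, next to the ring oxygen; its other oxygen-bound carbon, C6, bears only hydrogen. The quinone `O=C1C=CC(=O)[CH:7]=[C:4]1Cl` has its chlorine on C4, and both C4 and C7 sit next to a carbonyl group. C3-C4 forms and C6-C7 forms, giving `O=C1C=CC(=O)[C@H:7]2[C@@H:6]3O[C@@:3](Cl)([CH:1]=[CH:2]3)[C@@:4]12Cl`. As drawn, C3-C1 drops to a single bond, C2-C6 drops to a single bond, C4-C7 drops to a single bond, and C1-C2 rises to a double bond. The reacting atoms make a ring of six at the saddle point, endo.

The forecaster reasoned that C6 and C7 would be the best-matched ends, and that the bond between the two chlorinated carbons would come later. It reasoned that this unevenness should keep the climb from getting large, while the two chlorines on neighbouring new quaternary carbons should cost something. The forecaster thought the electronic effects of the two chlorines would roughly cancel. For the energy balance it expected two new sigma bonds to pay, but it expected the gain to be reduced by what the furan ring gives up and by the tight oxygen-bridged bicycle.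

Convention before any energy: what follows is electronic energy at ωB97M-V/def2-TZVP on geometries from B3LYP-D3(BJ)/def2-SVP in the gas phase wherever nothing else is named, with each barrier counted from the separated molecules. The saddle point comes out with a 17.3 kcal/mol barrier in electronic energy above the separated molecules at ωB97M-V/def2-TZVP//B3LYP-D3(BJ)/def2-SVP in the gas phase. On the height of the climb, the blind forecast of 18.0 kcal/mol for the barrier in electronic energy above the separated molecules at ωB97M-V/def2-TZVP//B3LYP-D3(BJ)/def2-SVP in the gas phase was 0.7 kcal/mol too high, which counts as a hit. The blind forecast of -10.0 kcal/mol for the reaction energy in electronic energy between the separate, relaxed molecules of the two sides at ωB97M-V/def2-TZVP//B3LYP-D3(BJ)/def2-SVP in the gas phase was 0.7 kcal/mol too high, which counts as a hit.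

Now the kinds of energy. With zero-point energy, going from electronic energy to electronic energy with zero-point energy at B3LYP-D3(BJ)/def2-SVP in the gas phase moves the barrier, counted from the separated molecules, by 0.9 kcal/mol, which counts as about the same. For the enthalpy, going from electronic energy to enthalpy at B3LYP-D3(BJ)/def2-SVP in the gas phase moves the barrier, counted from the separated molecules, by 0.4 kcal/mol, which counts as about the same. Then the free energy: going from electronic energy to free energy (harmonic, 1 atm) at B3LYP-D3(BJ)/def2-SVP in the gas phase raises the barrier, counted from the separated molecules, by 14.8 kcal/mol. With the low modes treated after Grimme, the same saddle point has a 32.6 kcal/mol barrier in free energy (low modes after Grimme, 1 atm) above the separated molecules at ωB97M-V/def2-TZVP//B3LYP-D3(BJ)/def2-SVP in the gas phase. The standard state of a free energy for dissolved species is a fixed reference concentration of every species, in place of a fixed reference pressure. On that footing the calculation gives a 30.2 kcal/mol barrier in free energy (harmonic, 1 M) above the separated molecules at ωB97M-V/def2-TZVP//B3LYP-D3(BJ)/def2-SVP in the gas phase.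

Same geometries, other levels: on the geometries optimised at B3LYP-D3(BJ)/def2-SVP, the saddle point's and those of the minima on both sides, the barrier in electronic energy above the separated molecules in the gas phase comes to 13.8 kcal/mol at B3LYP-D3(BJ)/def2-SVP, 14.3 kcal/mol at M06-2X/6-311+G(d,p), 18.5 kcal/mol at M06-2X/def2-TZVP, 13.3 kcal/mol at PBE0-D3(BJ)/def2-TZVP and 17.3 kcal/mol at ωB97M-V/def2-TZVP. Against the geometry's own level, set against B3LYP-D3(BJ)/def2-SVP, M06-2X/def2-TZVP//B3LYP-D3(BJ)/def2-SVP raises the barrier, counted from the separated molecules, by 4.7 kcal/mol, both in electronic energy in the gas phase. Next, set against B3LYP-D3(BJ)/def2-SVP, M06-2X/6-311+G(d,p)//B3LYP-D3(BJ)/def2-SVP moves the barrier, counted from the separated molecules, by 0.6 kcal/mol, which counts as about the same, both in electronic energy in the gas phase. Finally, set against B3LYP-D3(BJ)/def2-SVP, PBE0-D3(BJ)/def2-TZVP//B3LYP-D3(BJ)/def2-SVP moves the barrier, counted from the separated molecules, by 0.5 kcal/mol, which counts as about the same, both in electronic energy in the gas phase.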